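An ethyl group, a pyridyl ring and a methyl group flank the reacting atoms in `CC[C:6](=[O:8])/[C:7](c1ccncc1)=[C:3](/C)[O:1][SiH3:2]>>CC/[C:6]([O:8][SiH3:2])=[C:7](\c1ccncc1)[C:3](C)=[O:1]`. The step drawn here, read from left to right, is a 1,5-shift of a silyl group between the two oxygens of a silyl enol ether of a 1,3-dicarbonyl compound.

What does each atom of the reacting chain bear in the reactant? The chain runs from O8 through C6, C7 and C3 to O1. C6 carries the ethyl group and is double-bonded to O8, which makes it a ketone carbon. C7, the middle carbon, carries the pyridyl ring, attached through the ring carbon opposite the ring nitrogen. C7 is joined to C6 by a single bond and to C3 by a double bond. C3 carries the methyl group and O1. O1 carries the silyl group, whose silicon, Si2, bears three hydrogens.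

Which bonds change? O8-Si2 forms and O1-Si2 breaks, so silicon exchanges one oxygen of the chain for the other. C6-C7 rises to a double bond, and O8-C6 drops to a single bond. C3-O1 rises to a double bond, and C7-C3 drops to a single bond. The bonds to the ethyl group, the methyl group and the pyridyl ring appear unchanged on both sides, and the ring nitrogen carries nothing new.

What is new in the product? The silyl group now stands on O8, the enol double bond now lies on the ethyl side, and the ketone is now at C3, beside the methyl group. Ethyl on one end and methyl on the other make the two ends of the chain different, so reactant and product are two distinct isomers.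

Counted from the reactant at its lowest located minimum: electronic energies, gas phase, geometries from B3LYP-D3(BJ)/def2-SVP throughout. Between B3LYP-D3(BJ)/def2-SVP and ωB97M-V/def2-TZVP this step's barrier moves by +0.2 kcal/mol: from 4.9 kcal/mol to 5.1 kcal/mol. The 49 steps of its class computed alike show +0.1 kcal/mol in the median for that change, eight of ten between -0.5 kcal/mol and +0.5 kcal/mol: this step lies inside that span. Between B3LYP-D3(BJ)/def2-SVP and ωB97M-V/def2-TZVP the class's median move is small, +0.1 kcal/mol: on a next step of this class computed alike it is the allowance that counts: 0.6 kcal/mol around the barrier at B3LYP-D3(BJ)/def2-SVP with the median added, as in eight of ten or more of these steps. For this step the sum is 5.0 kcal/mol and the barrier at ωB97M-V/def2-TZVP 5.1 kcal/mol: 0.1 kcal/mol apart, within the allowance.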